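`Br[C:2]#[N+:4][O-:6].C[C:1](C)=[S:5]`

One swap separates the two reactions you have in front of you today: the group on C2 is a bromine in the bromo member and a hydrogen in the hydrogen member. Everything else stays as it is. Here is the bromo member as drawn: `Br[C:2]#[N+:4][O-:6].C[C:1](C)=[S:5]>>C[C:1]1(C)[O:6][N:4]=[C:2](Br)[S:5]1`. Here is the hydrogen member: `[CH:2]#[N+:4][O-:6].C[C:1](C)=[S:5]>>C[C:1]1(C)[O:6][N:4]=[CH:2][S:5]1`. The partner in both is `C[C:1](C)=[S:5]`.

Where does the swapped group sit? Directly on a reacting atom. Read the drawings with me. C2 takes on sulfur: C2-S5 forms, and C2-N4 drops from a triple to a double bond. At the other end of the molecule, O6-C1 forms, and S5-C1 drops to a single bond. O6-N4 is drawn single on both sides. The drawn product carries a ring of five atoms, closed through C2, N4, O6, C1 and S5.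

You now have three open questions. What does the swap do to the barrier? What do the two transition states look like, bond by bond? And where does each reaction end?

You need one convention for the energies: unless something else is named, an energy here is an electronic energy at ωB97M-V/def2-TZVP on geometries from B3LYP-D3(BJ)/def2-SVP in the gas phase, and a barrier is counted from the separated molecules. Now take the barrier as the calculation gives it. Going from the hydrogen member to the bromo member lowers the barrier in electronic energy above the separated molecules at ωB97M-V/def2-TZVP//B3LYP-D3(BJ)/def2-SVP in the gas phase by 3.1 kcal/mol, from 6.2 kcal/mol to 3.1 kcal/mol.

Turn to the transition states, and judge for yourself what you see there. One more convention comes in at this point: by bond order is meant the Wiberg bond order in the IAO basis, at B3LYP-D3(BJ)/def2-SVP. Where do the two saddle points stand on the path? In the calculation, the transition state is early in both members. The swapped group stands on C2. The bond to ask about now is C2-S5, and then O6-C1 across the ring. How far has each one come in the two members, and how evenly do they change? Here the finding is this: the two members are about the same in the mean share of their change in bond order that the two forming bonds have made, the share of its change in bond order that C2-S5 has made, the share of its change in bond order that O6-C1 has made and the synchronicity, all at the transition state.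

Where does each step end? Look at the two products, and then at the computed energies of reaction: the reaction energy in electronic energy between the separate, relaxed molecules of the two sides at ωB97M-V/def2-TZVP//B3LYP-D3(BJ)/def2-SVP in the gas phase for the bromo member, -54.4 kcal/mol, is lower than that for the hydrogen member, -47.3 kcal/mol.

You have one more pair of barriers from the calculation, to set beside the pair you met earlier. Weigh the two yourself. The barrier in electronic energy above the separated molecules at B3LYP-D3(BJ)/def2-SVP in the gas phase for the hydrogen member, 2.2 kcal/mol, is higher than that for the bromo member, -0.9 kcal/mol.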